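`C[C:4]#[CH:7].COC(OC)[S:6][OH:8]>>COC(OC)[S@@:6]([C:4](C)=[CH2:7])=[O:8]`

`C[C:4]#[CH:7].C1CCC([S:6][OH:8])C1>>C[C:4](=[CH2:7])[S@:6](C1CCCC1)=[O:8]`

Each of the two reactions drawn here, read from left to right, is a syn addition of a sulfenic acid to an alkyne over five centres, giving the vinyl sulfoxide.

The dimethoxymethyl member and the cyclopentyl member differ in one group, the one on S6. In the dimethoxymethyl member that group is a single carbon bearing two methoxy groups and a hydrogen; in the cyclopentyl member it is a saturated five-membered carbon ring, joined to S6 through one ring carbon. Each group is bonded directly to S6, an atom that gains a bond in the reaction, and it stays there unchanged through to the product. The rest of the drawing is common to both. The alkyne is propyne, whose C4 carries the methyl group and whose C7 is the terminal carbon bearing a hydrogen. The sulfenic acid holds S6 bonded to O8, and O8 carries H8. Two bonds form: C7-H8, which delivers the acid's hydrogen to the terminal carbon, and C4-S6, which joins sulfur to the internal alkyne carbon. One bond breaks, O8-H8. C7-C4 drops to a double bond, and S6-O8 rises to a double bond. Each product has C4 bearing the methyl group and S6, with C7 now a methylene end, and O8 stands as the sulfoxide oxygen on S6.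

At 1.0 kcal/mol or less a gap counts as too close to call; the numbers compared are electronic energies in the gas phase; the zero of both barriers is the separated molecules; each structure is the one optimised at B3LYP-D3(BJ)/def2-SVP, whatever the level of its energy. At B3LYP-D3(BJ)/def2-SVP one finds a barrier of 8.0 kcal/mol for the dimethoxymethyl member and of 7.5 kcal/mol for the cyclopentyl member: 0.5 kcal/mol apart, and so too close to call. The dimethoxymethyl member comes to a barrier of 15.6 kcal/mol at ωB97M-V/def2-TZVP, the cyclopentyl member to one of 13.7 kcal/mol, a gap of 1.9 kcal/mol with the cyclopentyl member as the lower. Going from B3LYP-D3(BJ)/def2-SVP to ωB97M-V/def2-TZVP, the barrier of the dimethoxymethyl member moves by +7.6 kcal/mol, that of the cyclopentyl member by +6.2 kcal/mol; taken as the cyclopentyl member's barrier less the dimethoxymethyl member's, the gap is -0.5 kcal/mol at B3LYP-D3(BJ)/def2-SVP and -1.9 kcal/mol at ωB97M-V/def2-TZVP, a move of 1.4 kcal/mol. For the 212 pairs counted in this class, which 169 reactions make up, the median size of a barrier's move is 6.2 kcal/mol, that of a gap's move 0.3 kcal/mol; 0.6 kcal/mol or less is the move of eight gaps in ten; where the gap is called at B3LYP-D3(BJ)/def2-SVP, in 99 pairs, the order holds at ωB97M-V/def2-TZVP in 91, turns in none and is too close to call in 8; this pair is among those counted. With a further pair of the class in view, what the gap is at B3LYP-D3(BJ)/def2-SVP serves as the estimate at ωB97M-V/def2-TZVP, and eight of ten stay within 0.6 kcal/mol of that; the barriers themselves move at least twice as far: 6.2 kcal/mol in the median against 0.3 kcal/mol; what is counted is what the change of level does to a pair's gap, not the error of either level. This pair's own move of the gap, 1.4 kcal/mol, lies beyond the 0.6 kcal/mol that covers eight cases of ten; at B3LYP-D3(BJ)/def2-SVP the two are too close to call; at ωB97M-V/def2-TZVP the cyclopentyl member has the lower barrier.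

How often such an estimate holds was counted on some computed cases of the class; for further cases it may hold less often.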